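`N#CC[C@:9]1(c2ccccc2)[CH2:2][C:6](=O)[O:7]1`

Look for C2-C9 and O7-C6 in this reaction, the two bonds that have to break: `N#CC[C@:9]1(c2ccccc2)[CH2:2][C:6](=O)[O:7]1>>N#CC[C:9](c1ccccc1)=[O:7].O=[C:6]=[CH2:2]`. The step drawn here, read from left to right, is a [2+2] cycloreversion of a beta-lactone to a ketene and a carbonyl compound. Which atoms make up the ring of the reactant? C9, C2, C6 and O7, a ring of four atoms. C2 is a methylene carbon, bonded to C9 on one side and to C6 on the other. C6 is the carbonyl carbon of the ring: it carries an exocyclic oxygen, drawn with a double bond, and its single bonds go to C2 and O7. O7 is the ring oxygen, bridging C6 and C9. What sits at C9? Four different groups: O7, C2, a phenyl group and a methylene that carries the cyano group. C9 is a stereocentre, and the drawing gives it one configuration. Neither the phenyl group nor the cyano group has a bond among those that change. How does the ring come apart? C2-C9 breaks and O7-C6 breaks, and no new bond forms between atoms that were apart. C9 and O7 leave in one fragment, C2 and C6 in the other. In the ketone `N#CC[C:9](=[O:7])c1ccccc1`, C9-O7 rises to a double bond, and C9 bears the phenyl group and the cyano-bearing methylene and is no stereocentre. In the ketene `[CH2:2]=[C:6]=O`, C2-C6 rises to a double bond, C6 keeps its exocyclic oxygen, and C2 is now a terminal methylene. On geometries from B3LYP-D3(BJ)/def2-SVP throughout: electronic energies in the gas phase, with barriers from the reactant at its lowest located minimum. At B3LYP-D3(BJ)/def2-SVP this step's barrier is 50.2 kcal/mol, at B3LYP-D3(BJ)/def2-TZVP 47.8 kcal/mol: a move by -2.4 kcal/mol. Eight of ten of the 161 steps of its class computed alike show a move between -3.6 kcal/mol and -2.3 kcal/mol, with a median of -2.7 kcal/mol: this step lies inside that span. In eight of ten or more of these steps the class's median, added to the barrier at B3LYP-D3(BJ)/def2-SVP, gave the barrier at B3LYP-D3(BJ)/def2-TZVP to within 0.9 kcal/mol: on a next step of the class computed alike allow for that much. This step's own sum, 47.5 kcal/mol, misses its barrier at B3LYP-D3(BJ)/def2-TZVP by 0.3 kcal/mol: within the allowance. On the same geometries the more reliable ωB97M-V/def2-TZVP gives this step a barrier of 57.0 kcal/mol.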